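Which bonds have to be made and broken in `O=[C:1]1[CH2:8][CH:5]=[CH:4][C@@H:3](c2c(F)c(F)c(F)c(F)c2F)[O:7]1>>O=[C:1]=[O:7].Fc1c(F)c(F)c(/[CH:3]=[CH:4]\[CH:5]=[CH2:8])c(F)c1F`? Two bonds break, C8-C1 and C3-O7. No two atoms that stand apart in the reactant end up joined, so the making is all done on bonds already there: C8-C5, C4-C3 and O7-C1 each rise to a double bond, and C5-C4 drops to a single bond.

Where do these bonds stand in the reactant? The reactant is a six-membered lactone, and its ring runs C1, C8, C5, C4, C3, O7 and back to C1. C1 is the carbonyl carbon, and the carbonyl oxygen on it has no label. C8 is the methylene carbon between C1 and the ring double bond C5-C4. C3 is the stereocentre: it bears one hydrogen and the pentafluorophenyl group, and O7 links it to C1.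

How much of the ring is touched? All of it. Each of the six ring bonds is on the list of changes. Going round from C1 by way of C8, the ring bonds read: broken, double, single, double, broken, double.

What leaves, and what stays? C1, O7 and the carbonyl oxygen leave as carbon dioxide. The four carbons C3, C4, C5 and C8 stay in one open chain, the diene, and the pentafluorophenyl group stays on C3. Every hydrogen stays on the carbon that holds it in the reactant, and C8 becomes the methylene end of the diene. As drawn, the double bond C4-C3 of the diene is cis, with the pentafluorophenyl group and C5 on the same side. In the diene C3 is an alkene carbon and the stereocentre is gone.

How high is the saddle point on the way from this lactone to the two products?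

Each number in a solvent rests on single points at the gas-phase geometries, in electronic energy at B3LYP-D3(BJ)/def2-SVP, and is set against the gas phase; the barrier is counted from the minimum at the reactant end of the path; up to 0.5 kcal/mol counts as about the same.

For this step the calculation finds a barrier of 40.7 kcal/mol in the gas phase.

For acetonitrile, the conductor-like model lowers the barrier by 3.2 kcal/mol; SMD lowers it by 2.5 kcal/mol.

For toluene, the conductor-like model lowers the barrier by 1.6 kcal/mol; SMD lowers it by 0.9 kcal/mol.

Of the two solvents in the conductor-like model, acetonitrile gives the lower barrier, by 1.6 kcal/mol.

By charge is meant the IAO charge.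

As drawn, the labelled atoms are the six ring atoms C1, C3, C4, C5, C8 and O7: at them C8-C1 and C3-O7 break, C8-C5, C4-C3 and O7-C1 rise to double bonds, and C5-C4 drops to a single bond.

At the transition state the labelled atoms bear about as much charge, signs aside, as at the reactant end of the path.

Take 100 steps computed alike whose labelled atoms bear about as much charge, signs aside, at the transition state: acetonitrile in the conductor-like model lowers the barrier in 54 of them, leaves it about the same in 33 and raises it in 13; this step is among the 54 with the lower barrier; in SMD acetonitrile lowers this step's barrier. For steps of this kind the more reliable ωB97M-V/def2-TZVP puts the gas-phase barrier about 6 kcal/mol higher than B3LYP-D3(BJ)/def2-SVP does, which would make it about 47 kcal/mol for this step.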